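What sits on the reacting atoms? In `CO[C:4]1=[CH:7][C:6](=O)[C@@H:3]1OC(C)=O` C3 carries an acetoxy group and one hydrogen. Its neighbour C4 carries a methoxy group and a double bond to C7, which holds a single hydrogen. C6 is the carbonyl carbon, joined to both C3 and C7. The molecule as drawn is a four-membered ring. `CO[C:4]1=[CH:7][C:6](=O)[C@H:3]1OC(C)=O` has the same skeleton, with C3 drawn in the opposite sense.

Which bonds change? The E-alkene path is `CO[C:4]1=[CH:7][C:6](=O)[C@@H:3]1OC(C)=O>>CO/[C:4]([CH:7]=[C:6]=O)=[CH:3]/OC(C)=O`, and the Z-alkene path is `CO[C:4]1=[CH:7][C:6](=O)[C@H:3]1OC(C)=O>>CO/[C:4]([CH:7]=[C:6]=O)=[CH:3]\OC(C)=O`. The two reactants as drawn are mirror images, and either enantiomer can take either path. Where bond order is meant, bond orders are Wiberg bond orders in the IAO basis, at B3LYP-D3(BJ)/def2-SVP. One bond breaks on each path, C6-C3. C6-C7 rises to a double bond, C4-C3 rises to a double bond, and C7-C4 drops to a single bond. The ring is gone, and a ketene arm stands on C4.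

Where do the two paths part? The bonds are the same on both. They differ in the geometry of the new C4-C3 double bond: `CO/C(C=C=O)=C/OC(C)=O` has it E, and `CO/C(C=C=O)=C\OC(C)=O` has it Z. The forecaster reasoned that the ring would open by a conrotatory twist. The forecaster reasoned that the acetoxy group would turn inward toward the ketene arm on the E-alkene path. It reasoned that the group would turn outward on the Z-alkene path.

What should that twist do to the barrier? The forecaster reasoned that an inward oxygen would push its lone pairs against the developing pi system of the opening chain. It thought that an outward oxygen would donate into the emptying orbital of the breaking C6-C3 bond. It reasoned that an inward group would also have to pass close to the carbonyl oxygen on C6. The forecaster judged that an acetoxy oxygen would be a somewhat weaker donor than an alkoxy oxygen, and that this would bear on the size of the gap. The forecaster expected that the Z-alkene path would have the lower barrier.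

What follows is electronic energy at ωB97M-V/def2-TZVP on geometries from B3LYP-D3(BJ)/def2-SVP in the gas phase wherever nothing else is named, with each barrier counted from the reactant at its lowest located minimum. On the order of the two paths, the blind forecast that the Z-alkene path would have the lower barrier holds: the barrier in electronic energy above the reactant at its lowest located minimum at ωB97M-V/def2-TZVP//B3LYP-D3(BJ)/def2-SVP in the gas phase on the Z-alkene path, 25.9 kcal/mol, is lower than that on the E-alkene path, 34.6 kcal/mol. The blind forecast of 4.0 kcal/mol for the gap by which the Z-alkene path would lie below the other, both barriers taken in electronic energy above the reactant at its lowest located minimum at ωB97M-V/def2-TZVP//B3LYP-D3(BJ)/def2-SVP in the gas phase, came out 4.7 kcal/mol too small.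

How wide is the separation between the paths? The Z-alkene path is favoured over the E-alkene path, of the paths computed. In the calculation, the barrier in electronic energy above the reactant at its lowest located minimum at ωB97M-V/def2-TZVP//B3LYP-D3(BJ)/def2-SVP in the gas phase of the Z-alkene path lies 8.7 kcal/mol below that of the E-alkene path.

What do the two saddle points look like at the breaking bond? C6-C3 at the E-alkene transition state, 2.15 Å, and that bond at the Z-alkene transition state, 2.15 Å, are about the same. As for their place on the path, the transition state is late in both paths.

Next come the two sides of each reaction: the reaction energy in electronic energy between the separate, relaxed molecules of the two sides at ωB97M-V/def2-TZVP//B3LYP-D3(BJ)/def2-SVP in the gas phase on the E-alkene path, 3.2 kcal/mol, is lower than that on the Z-alkene path, 7.2 kcal/mol. For a second view of the same two saddle points, the barrier in electronic energy above the reactant at its lowest located minimum at B3LYP-D3(BJ)/def2-SVP in the gas phase on the E-alkene path, 31.1 kcal/mol, is higher than that on the Z-alkene path, 21.9 kcal/mol.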